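A: What happens when this nitrile oxide meets this nitroalkene, and how far does the barrier differ from one calculation to the next?

B: Begin with the ring of five reacting atoms at the saddle point, marked by the labels in the reaction: `[CH:8]#[N+:5][O-:1].CC/[CH:9]=[CH:4]/[N+](=O)[O-]>>CC[C@H:9]1[CH:8]=[N:5][O:1][C@@H:4]1[N+](=O)[O-]`. Read the left side atom by atom. The small molecule is a chain of three heavy atoms: C8 carries one hydrogen and is drawn with a triple bond to N5, N5 bears a formal positive charge, and O1 at the other end bears a formal negative charge. The second molecule is an alkene drawn trans: C9 carries an ethyl group, C4 carries a nitro group, and each of the two also carries one hydrogen.

Now read the right side. C8 and C9 are joined, O1 and C4 are joined, and the chain of C8, N5 and O1 has closed onto the two alkene carbons, so the product holds a five-membered ring. Walk around that ring: C8 to N5 by a double bond, N5 to O1, O1 to C4, C4 to C9 and C9 back to C8, these four all single. Two bonds form, C8-C9 and O1-C4. C8-N5 is drawn triple on the left and double on the right, and C9-C4 drops to a single bond. N5 and O1 carry no formal charges in the ring.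

The drawing also tells you which end goes where: the oxygen end of the small molecule lands on the carbon with the nitro group, and the carbon end lands on the carbon with the ethyl group. C9 and C4 are drawn as stereocentres in the product. Every atom of the two molecules is still there on the right, and each hydrogen stays on its carbon. What remains is the height of the saddle point between the two sides, and that takes a calculation.

Each number in a solvent rests on single points at the gas-phase geometries, in electronic energy at B3LYP-D3(BJ)/def2-SVP, and is set against the gas phase; the barrier is counted from the complex of the two partners; up to 0.5 kcal/mol counts as about the same. The calculation gives a barrier of 14.3 kcal/mol in the gas phase for this step. The ethyl group stays on C9 and the nitro group stays on C4 in this step. The conductor-like model lowers the barrier by 0.2 kcal/mol in acetonitrile and lowers it by 0.1 kcal/mol in toluene: both count as about the same as in the gas phase. The saddle point in question is the one that joins C8 to C9 and O1 to C4. SMD lowers the barrier by 0.3 kcal/mol in acetonitrile and raises it by 0.2 kcal/mol in toluene: both count as about the same as in the gas phase. For each solvent the two continuum models, the conductor-like one and SMD, give barriers within 0.5 kcal/mol of each other. Charges are IAO charges. The labelled atoms are C8, N5 and O1 of the nitrile oxide and C9 and C4 of the alkene, and at them the bonds C8-C9 and O1-C4 form, C8-N5 goes from a triple to a double bond, and C9-C4 drops to a single bond. At the transition state the labelled atoms bear 0.20 e less charge, signs aside, than at the reactant end of the path. Of every 100 steps computed alike whose labelled atoms bear over 0.10 e less charge, signs aside, at the transition state, acetonitrile in the conductor-like model lowers the barrier in 31, leaves it about the same in 36 and raises it in 33: this step is one of the 36 with about the same barrier; in SMD acetonitrile leaves this step's barrier about the same.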